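`C[O:8][C:5][CH2:7]C1CCCC1`

A: Two bonds change at H7: H7-C7 breaks and H7-C5 forms. The whole step is drawn as `C[O:8][C:5][CH2:7]C1CCCC1>>C[O:8]/[CH:5]=[CH:7]/C1CCCC1`.

B: Take the left side. What does C5 carry there?

A: C5 has two neighbours, O8 and C7, and it carries no hydrogen. O8 holds a methyl group. C7 has four neighbours: C5, H7, a second hydrogen and a carbon of the ring.

B: And the right side?

A: The former H7 is now bonded to C5, so C5 has three neighbours: O8, C7 and the former H7. C7 has three as well: C5, its remaining hydrogen and the ring carbon. C7-C5 rises to a double bond.

B: So one hydrogen moves from C7 to the neighbouring C5. What about the ring?

A: The ring has five carbons, and its bonds are drawn alike on both sides. The methyl group is drawn alike on both sides too.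

B: Then H7 is the atom to watch, with C7 on one side and C5 on the other. What class of step is this?

A: The step drawn here, read from left to right, is a 1,2-shift of hydrogen in a singlet carbene.

B: On what footing do we count energies and bond orders?

A: Unless something else is named, an energy here is an electronic energy at B3LYP-D3(BJ)/def2-SVP in the gas phase and a barrier is counted from the minimum at the reactant end of the path. The bond orders are of Wiberg's kind, in the IAO basis. The path has a single stage. Now look at H7 and its two carbons, C7 and C5. The point at 25% of the stretch of the path in which the bonds change has an electronic energy at B3LYP-D3(BJ)/def2-SVP in the gas phase of 10.8 kcal/mol above the minimum at the reactant end of the path, with 1.60 Å for H7-C5 (bond order 0.15), 1.16 Å for H7-C7 (0.76).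

B: Where does the transition state lie?

A: The transition state is reached at 56% of the stretch of the path in which the bonds change.

B: What share of the bond-order change is done at that saddle point?

A: At the transition state the two forming and breaking bonds stand, on average, at 51% of their change in bond order; under 40% counts as early and over 60% as late, so it is central; the per cent of the stretch measures something else, the place on the way.

B: How high is the barrier?

A: The climb comes out as a barrier of 20.1 kcal/mol in electronic energy above the minimum at the reactant end of the path at B3LYP-D3(BJ)/def2-SVP in the gas phase, with a barrier of 21.0 kcal/mol in electronic energy above the minimum at the reactant end of the path at ωB97M-V/def2-TZVP//B3LYP-D3(BJ)/def2-SVP in the gas phase right beside it.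

B: What do H7-C5 and H7-C7 show past the saddle point?

A: For H7 between C5 and C7, the point at 75% of the stretch of the path in which the bonds change has an electronic energy at B3LYP-D3(BJ)/def2-SVP in the gas phase of 12.9 kcal/mol above the minimum at the reactant end of the path, with 1.21 Å for H7-C5 (bond order 0.72), 1.53 Å for H7-C7 (0.20). At 75% of that stretch the path is not yet at its end: the energy there lies 63.9 kcal/mol above the minimum at the product end of the path. The step as drawn comes with a -51.0 kcal/mol reaction energy in electronic energy between the minima at the two ends of the path at B3LYP-D3(BJ)/def2-SVP in the gas phase.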